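`C[C:7](O)=[O:8].C[C:9](N)=[CH2:5]`

Both reactions use the same carbonyl partner, `C[C:7](=[O:8])O`, whose carbon C7 carries a methyl group and a hydroxyl group and is doubly bonded to O8. The other partner is an alkene with an unsubstituted methylene end, C5, and a substituted carbon, C9. In the amino member, `[CH2:5]=[C:9](C)N`, C9 bears a methyl group and an amino group. In the hydrogen member, `[CH2:5]=[CH:9]C`, C9 bears the same methyl group and a hydrogen where the nitrogen was. The change sits directly on a reacting atom, the one that receives the oxygen.

What must happen can be read from the drawings: `C[C:7](O)=[O:8].C[C:9](N)=[CH2:5]>>C[C@@:7]1(O)[O:8][C@:9](C)(N)[CH2:5]1`. C7-C5 forms and O8-C9 forms, so a ring of four atoms closes. C9-C5 drops to a single bond, and C7-O8 drops to a single bond. The product is a single molecule, an oxetane, in both members.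

The forecaster reasoned that a ring closure of this kind would go through a strongly polarised transition state. It reasoned that C5 would attack C7 while positive charge builds on C9 and negative charge gathers on O8. The nitrogen lone pair was expected to push electron density onto C5, and it was also expected to steady the positive charge on C9. With only a methyl group and a hydrogen on C9, the forecaster thought that this help would be weak. It concluded that the amino member would have the clearly lower barrier, and it guessed a size for the gap.

A word on conventions comes before the energies: energies are given in electronic energy at B3LYP-D3/TZVP in the gas phase, unless something else is named, and a barrier is counted from the separate reactants, each as the data set optimised it on its own. The energies are the RGD1 data set's own, at B3LYP-D3/TZVP; the set assigned each saddle point to its reaction with a trained classifier and reports no path followed from any of them at a DFT level; bond orders and charges are ours, at B3LYP-D3(BJ)/def2-SVP on the data set's geometries. On the two barriers: the blind forecast that the amino member would have the lower barrier holds: the barrier in electronic energy at B3LYP-D3/TZVP in the gas phase (above the separate reactants, each as the data set optimised it on its own) for the hydrogen member, 52.7 kcal/mol, is higher than that for the amino member, 31.3 kcal/mol. The calculation gives the difference directly: the barrier in electronic energy at B3LYP-D3/TZVP in the gas phase (above the separate reactants, each as the data set optimised it on its own) of the amino member lies 21.4 kcal/mol below that of the hydrogen member. On the size of that gap: the blind forecast of 12.0 kcal/mol for the gap by which the amino member would lie below the other, both barriers taken in electronic energy at B3LYP-D3/TZVP in the gas phase (above the separate reactants, each as the data set optimised it on its own), came out 9.4 kcal/mol too small.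

Now the two saddle points, set side by side. The amino group stands on C9. The bond to ask about there is O8-C9. In the calculation, O8-C9 at the transition state of the hydrogen member, 2.02 Å, is shorter than that bond at the transition state of the amino member, 2.30 Å. For the carbon-carbon bond across the ring, C7-C5 at the transition state of the hydrogen member, 1.95 Å, is longer than that bond at the transition state of the amino member, 1.70 Å.

How far the bonds have changed needs a definition: bond orders are Wiberg bond orders in the IAO basis, at B3LYP-D3(BJ)/def2-SVP on the data set's geometries. Within the amino member, at the transition state of the amino member, O8-C9 is less advanced than C7-C5. On how evenly the bonds change, the synchronicity at the transition state of the amino member, 0.29, is smaller than that at the transition state of the hydrogen member, 0.81. Averaged over both new bonds, the mean share of their change in bond order that the two forming bonds have made at the transition state of the hydrogen member, 40%, and that at the transition state of the amino member, 44%, are about the same. As to where each saddle point stands, the transition state of the hydrogen member is early, and the transition state of the amino member is central. For the product side, the reaction energy in electronic energy at B3LYP-D3/TZVP in the gas phase (between the molecules of the two sides, each as the data set optimised it on its own) for the amino member, 3.4 kcal/mol, is lower than that for the hydrogen member, 5.7 kcal/mol.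

Which length at the transition state goes with the barrier here?

In this pair the lower barrier in electronic energy at B3LYP-D3/TZVP in the gas phase goes with the longer O8-C9 distance at the transition state.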